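`c1ccc([CH:8]=[N+:6]=[N-:9])cc1.[CH:1]#[CH:7]>>c1ccc([C@@H:8]2[N:6]=[N:9][CH:7]=[CH:1]2)cc1`

`CC(C)(C)[CH:8]=[N+:6]=[N-:9].[CH:1]#[CH:7]>>CC(C)(C)[C@@H:8]1[N:6]=[N:9][CH:7]=[CH:1]1`

The two reactions shown share their class: either one, taken from left to right as drawn, is a 1,3-dipolar cycloaddition of a diazo compound to an alkyne.

What stays the same in both: the alkyne, C1 triple-bonded to C7 with one hydrogen on each, and the three-atom diazo chain C8, N6, N9, with N6 in the middle. That chain and that alkyne belong to the two separate molecules on the left-hand side of the phenyl member and of the tert-butyl member. On the right-hand side of each stands one molecule, a five-membered ring running C8, N6, N9, C7, C1 and back to C8. Formal charges as drawn: on the left, plus on N6 and minus on N9; on the right, none. New on the right, in both members: C8-C1 and N9-C7, two bonds that link the alkyne to both ends of the chain. Gone: the double bond of C8-N6, which drops to a single bond, and the triple bond of C1-C7, now a double bond in the ring. C8 is a stereocentre on the right, drawn with one configuration. The one group that changes between members is the group on C8: phenyl in the phenyl member, tert-butyl in the tert-butyl member. It sits on C8 on both sides, directly on an atom whose bonds change.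

The reaction energies compared are electronic ones, for the gas phase; the four numbers rest on the structures optimised at B3LYP-D3(BJ)/def2-SVP; for both members the reaction energy is taken between the separate, relaxed molecules of the two sides, right-hand side less left-hand side; reaction energies are ranked with their signs, the more negative being the lower, and not ranked at 1.0 kcal/mol or less apart.

The phenyl member has a reaction energy of -48.2 kcal/mol at M06-2X/def2-TZVP, the tert-butyl member one of -55.6 kcal/mol; the tert-butyl member's reaction energy is the lower of the two, by 7.4 kcal/mol.

At ωB97M-V/def2-TZVP, -53.3 kcal/mol is computed as the reaction energy of the phenyl member, -59.8 kcal/mol as that of the tert-butyl member; the tert-butyl member's reaction energy is the lower of the two, by 6.5 kcal/mol.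

The difference, the tert-butyl member's reaction energy less the phenyl member's, is what a formal exchange would cost or give: the tert-butyl member's reaction forwards together with the phenyl member's backwards.

The phenyl member's reaction energy shifts by -5.1 kcal/mol between M06-2X/def2-TZVP and ωB97M-V/def2-TZVP; the tert-butyl member's shifts by -4.2 kcal/mol: the difference goes from -7.4 kcal/mol to -6.5 kcal/mol, a change of 0.9 kcal/mol.

In this class, where 329 pairs of 315 reactions are counted, a pair's difference changes by a median of 0.4 kcal/mol, against 5.1 kcal/mol for a reaction energy alone, both as sizes; in eight pairs out of ten the change is 0.7 kcal/mol or less; a lower member can be named at M06-2X/def2-TZVP in 261 pairs: at ωB97M-V/def2-TZVP the same member is lower in 254, the other in none, and the call is too close in 7; this pair is part of that count.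

On a further pair from this class, no correction is applied: the difference at M06-2X/def2-TZVP is taken over at ωB97M-V/def2-TZVP, and eight times out of ten that misses by 0.7 kcal/mol or less; of the 261 ranked pairs the ranking survives in 254; one reaction energy alone shifts by 5.1 kcal/mol in the median, at least double the 0.4 kcal/mol of a difference; whether either level is right in itself, these counts do not say.

In this pair the difference changes by 0.9 kcal/mol, outside the rule's 0.7 kcal/mol; the tert-butyl member stays the lower member, at M06-2X/def2-TZVP and at ωB97M-V/def2-TZVP.

How often such an estimate holds was counted on some computed cases of the class; for further cases it may hold less often.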